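`C[c:5]1[nH][n:2][c:9](N)[c:6]1O`

Question: what does replacing the methyl group on C9 by an amino group do to the barrier of this ring contraction, and what does it do to the transition state?

One bond has to be made: C5-N2 forms. No bond of the drawn structure is cut. C5 and N2 both belong to the five-membered ring of the reactant, and both are joined to the ring nitrogen that carries the hydrogen. Closing the new bond therefore gives a three-membered ring made of C5, N2 and that nitrogen, fused to a four-membered ring made of C5, C6, C9 and N2. In the drawn product C5 has four single bonds, and the one double bond left in the ring skeleton lies between C6 and C9. The amino member reads `C[c:5]1[nH][n:2][c:9](N)[c:6]1O>>C[C@:5]12N[N:2]1[C:9](N)=[C:6]2O`, and the methyl member reads `C[c:9]1[n:2][nH][c:5](C)[c:6]1O>>C[C:9]1=[C:6](O)[C:5]2(C)N[N:2]12`.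

The two reactants, `C[c:5]1[nH][n:2][c:9](N)[c:6]1O` and `C[c:9]1[n:2][nH][c:5](C)[c:6]1O`, differ in the group on C9 and in nothing else. C9 takes no part in the new bond. It is directly bonded to N2, one end of that bond, and to C6, which carries the hydroxyl group and is the neighbour of C5. The varied group thus stands next to a reacting atom, one bond away from N2.

Three things are open. How high is the barrier in each member? Where along the path does each transition state lie, and what do C5 and N2 carry there? Where does the step end in energy?

For the energies, energies are given in electronic energy at ωB97M-V/def2-TZVP//B3LYP-D3(BJ)/def2-SVP in the gas phase, unless something else is named, and a barrier is counted from the minimum at the reactant end of the path. On the barrier the calculation gives a clear statement: going from the methyl member to the amino member lowers the barrier in electronic energy above the minimum at the reactant end of the path at ωB97M-V/def2-TZVP//B3LYP-D3(BJ)/def2-SVP in the gas phase by 5.6 kcal/mol, from 103.9 kcal/mol to 98.3 kcal/mol.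

Now the transition states, where in each member the reacting atoms C5 and N2 form a ring of three atoms with the ring nitrogen that carries the hydrogen, while the changing bonds make the larger ring of C5, C6, C9 and N2. For what comes next, the bond orders are of Wiberg's kind, in the IAO basis and the charges are IAO charges, at B3LYP-D3(BJ)/def2-SVP. As to position on the path, the calculation finds that the transition state is early in both members. The bond to ask about is C5-N2, with the two atoms at its ends, and the calculation finds that the two members are about the same in the share of its change in bond order that C5-N2 has made, the charge on C5 and the charge on N2, all at the transition state.

What remains is the end of the step, the bicyclic products `C[C@]12NN1C(N)=C2O` and `CC1=C(O)C2(C)NN12`. According to the calculation, the reaction energy in electronic energy between the minima at the two ends of the path at ωB97M-V/def2-TZVP//B3LYP-D3(BJ)/def2-SVP in the gas phase for the methyl member, 71.8 kcal/mol, is lower than that for the amino member, 73.4 kcal/mol.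

The barriers can also be taken at the level of the geometries themselves. There the calculation gives a barrier of 109.4 kcal/mol in electronic energy above the minimum at the reactant end of the path at B3LYP-D3(BJ)/def2-SVP in the gas phase for the methyl member. Its counterpart is a barrier of 103.0 kcal/mol in electronic energy above the minimum at the reactant end of the path at B3LYP-D3(BJ)/def2-SVP in the gas phase for the amino member.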